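Start with what sits on the reacting atoms, and take the whole step as drawn: `CC[N+:6](=[CH2:9])[O-:5].COC(=O)C[C:1]#[CH:4]>>CC[N:6]1[CH2:9][C:1](CC(=O)OC)=[CH:4][O:5]1`. In the left-hand partner, `[CH2:9]=[N+:6]([O-:5])CC`, N6 carries an ethyl group and a formal positive charge, O5 carries a formal negative charge, and C9 is a methylene end, joined to N6 by a double bond. In the right-hand partner, `[CH:4]#[C:1]CC(=O)OC`, C1 and C4 are joined by a triple bond. C4 is the terminal carbon and carries one hydrogen. C1 carries a methylene group, and that methylene bears the methyl ester group, so the ester group stands one atom away from C1.

The step drawn here, read from left to right, is a 1,3-dipolar cycloaddition of a nitrone to an alkyne.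

Now compare the two sides, and you can see which bonds must change. Two bonds form: C9-C1 and O5-C4. The methylene end C9 goes to the carbon with the side chain, and O5 goes to the terminal carbon. C9-N6 drops to a single bond, and C1-C4 drops to a double bond. Check this on the drawn product, `CC[N:6]1[CH2:9][C:1](CC(=O)OC)=[CH:4][O:5]1`, where N6, C9, C1, C4 and O5 make a ring of five atoms. In that ring the ethyl group stays on N6, the ester side chain stays on C1, and C4 keeps its hydrogen.

Before you follow the path, note that energies are given in electronic energy at B3LYP-D3(BJ)/def2-SVP in the gas phase, unless something else is named, and a barrier is counted from the complex of the two partners. For the bonds, the charges are IAO charges and the bond orders are of Wiberg's kind, in the IAO basis. Along the path the bonds change in one stage.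

Where on the path does the transition state lie? 41% of the stretch of the path in which the bonds change lies before the transition state. Look there at C9-C1 and O5-C4: 41% into the stretch of the path in which the bonds change, the electronic energy at B3LYP-D3(BJ)/def2-SVP in the gas phase stands at 15.6 kcal/mol above the complex of the two partners; C9-C1 is 2.19 Å long (bond order 0.34), O5-C4 is 2.10 Å long (0.33).

How high is the climb? The calculation gives a barrier of 15.6 kcal/mol at B3LYP-D3(BJ)/def2-SVP in the gas phase, in electronic energy, above the complex of the two partners, and beside it stands a barrier of 19.0 kcal/mol at ωB97M-V/def2-TZVP//B3LYP-D3(BJ)/def2-SVP in the gas phase, in electronic energy, above the complex of the two partners.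

And how far have the two new bonds come at the transition state? The two forming bonds have made 32% of their change in bond order at the transition state, on average: by that measure (under 40% early, over 60% late) it is early; where it lies on the way, in per cent of the stretch, is another measure.

Then take C9-C1 and O5-C4 once more: 96% into the stretch of the path in which the bonds change, the electronic energy at B3LYP-D3(BJ)/def2-SVP in the gas phase stands at 30.1 kcal/mol below the complex of the two partners; C9-C1 is 1.58 Å long (bond order 0.95), O5-C4 is 1.51 Å long (0.96).

At 96% of that stretch the path is not yet at its end: the energy there lies 12.2 kcal/mol above the minimum at the product end of the path.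

The step as a whole has a reaction energy of -42.3 kcal/mol at B3LYP-D3(BJ)/def2-SVP in the gas phase, in electronic energy, between the minima at the two ends of the path.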